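What is the barrier of the step `C[C@H:6]1[CH:7]=[C:9](c2ccccc2F)[CH2:8][C:5]1=[O:1]>>C/[CH:6]=[CH:7]\[C:9](c1ccccc1F)=[CH2:8].[C-:5]#[O+:1]`, and which number does that word stand for?

C6-C5 and C8-C5 break, and C5 leaves the ring with O1. C5-O1 rises from a double bond to a triple bond. C6-C7 rises to a double bond, C9-C8 rises to a double bond, and C7-C9 drops to a single bond. No bond forms between atoms that were apart. The ring as drawn has five atoms: C5, C6, C7, C9 and C8. C6 carries the methyl group and C9 carries the fluorophenyl group, and both groups stay in place in the open chain. As drawn, from left to right, this step is a cheletropic loss of carbon monoxide from a cyclic ketone to a diene.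

Four things are open. How high is the saddle point above the ketone? How far does that height move when the level of theory is exchanged on the same geometries? How far does it move with a continuum around the molecules? And where does the step end?

The first question needs a convention: what follows is electronic energy at ωB97M-V/def2-TZVP on geometries from B3LYP-D3(BJ)/def2-SVP in the gas phase wherever nothing else is named, with each barrier counted from the reactant at its lowest located minimum. On that convention, the step passes over a barrier of 61.1 kcal/mol in electronic energy above the reactant at its lowest located minimum at ωB97M-V/def2-TZVP//B3LYP-D3(BJ)/def2-SVP in the gas phase.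

Now the same geometries at other levels. Side by side, the barrier in electronic energy above the reactant at its lowest located minimum in the gas phase, always with the saddle point and the minima on both sides as optimised at B3LYP-D3(BJ)/def2-SVP, comes to 59.1 kcal/mol at B3LYP-D3(BJ)/def2-SVP, 57.2 kcal/mol at B3LYP-D3(BJ)/6-31G(d), 62.3 kcal/mol at PBE0-D3(BJ)/def2-TZVP, 67.4 kcal/mol at ωB97X-D/def2-SVP and 61.1 kcal/mol at ωB97M-V/def2-TZVP. Each level can also be held against the one that supplied the geometries. Going from B3LYP-D3(BJ)/def2-SVP to B3LYP-D3(BJ)/6-31G(d)//B3LYP-D3(BJ)/def2-SVP, in electronic energy in the gas phase, lowers the barrier, counted from the reactant at its lowest located minimum, by 1.9 kcal/mol. Going from B3LYP-D3(BJ)/def2-SVP to PBE0-D3(BJ)/def2-TZVP//B3LYP-D3(BJ)/def2-SVP, in electronic energy in the gas phase, raises the barrier, counted from the reactant at its lowest located minimum, by 3.3 kcal/mol. In the third comparison, going from B3LYP-D3(BJ)/def2-SVP to ωB97X-D/def2-SVP//B3LYP-D3(BJ)/def2-SVP, in electronic energy in the gas phase, raises the barrier, counted from the reactant at its lowest located minimum, by 8.4 kcal/mol.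

The last variation puts a continuum around the molecules. For the first solvent, going from the gas phase to a conductor-like polarizable continuum model of acetonitrile at B3LYP-D3(BJ)/def2-SVP, in electronic energy, raises the barrier, counted from the reactant at its lowest located minimum, by 1.7 kcal/mol. With the second model of that same solvent, going from the gas phase to the SMD (solvation model based on density) continuum model of acetonitrile at B3LYP-D3(BJ)/def2-SVP, in electronic energy, raises the barrier, counted from the reactant at its lowest located minimum, by 3.0 kcal/mol. The other solvent comes next: going from the gas phase to a conductor-like polarizable continuum model of toluene at B3LYP-D3(BJ)/def2-SVP, in electronic energy, moves the barrier, counted from the reactant at its lowest located minimum, by 1.0 kcal/mol, which counts as about the same. Its second model completes the set: going from the gas phase to the SMD (solvation model based on density) continuum model of toluene at B3LYP-D3(BJ)/def2-SVP, in electronic energy, raises the barrier, counted from the reactant at its lowest located minimum, by 2.5 kcal/mol.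

There remains the end of the path. The step shows a 31.4 kcal/mol reaction energy in electronic energy between the minima at the two ends of the path at B3LYP-D3(BJ)/def2-SVP in the gas phase. The path ends with a 26.4 kcal/mol reaction energy in electronic energy between the minima at the two ends of the path at ωB97M-V/def2-TZVP//B3LYP-D3(BJ)/def2-SVP in the gas phase.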